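Look at this structure: `Cc1nccn1-c1ccc(Sc2ccc[c:1]([C:7]3(/[CH:4]=N/O)[CH2:5][CH2:2][O:3][CH2:6][CH2:8]3)c2)cc1`

Put your finger on the methyl group at the far end and walk along the chain of rings. That methyl sits on an imidazole ring, which joins through nitrogen to a benzene ring. A sulfur atom on the opposite side of that benzene links it to another benzene ring, and C1 of this ring is bonded to the quaternary carbon C7. C7 also carries the oxime carbon C4, whose nitrogen holds a hydroxyl group. The remaining bonds of C7 go to C5 and C8, and from there you can trace the moving part, C8-C6-O3-C2-C5-C7, with O3 opposite C7. What happens in that ring? No bond forms or breaks: this is a tetrahydropyran ring moving out of its chair. Where do the figures come from? The origin of the energies and structures is OrbMol v2, which is a neural network potential.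

The forecaster noted that O3 sat opposite C7, which put both substituents at the far end of a ring that ought to behave much like cyclohexane. The shorter carbon–oxygen bonds tightened the ring while the oxygen removed some eclipsing hydrogens, and the forecaster judged that these effects roughly cancelled. In the chair the forecaster placed the aryl group equatorial and the small oxime carbon axial, reasoning that the flat oxime unit could turn its hydrogen toward the ring and keep its contacts with the hydrogens on C2 and C6 mild. Those contacts still cost something, the forecaster argued, and a twist-boat relieved them by splaying C4 away, which was taken to put the end just under the parent value. For the top, the forecaster reasoned that flattening which reached C7 forced the geminal pair toward eclipsing with the hydrogens on C5 and C8, a small penalty that offset the relief and left the barrier beside the parent value. The aryl sulfide and imidazole parts were judged spectators, with the aryl ring and the oxime perhaps turning a little.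

Now turn to the calculation. The potential imitates ωB97M-V in def2-TZVPD. Which way do the groups on C7 stand? C1 on C7 is equatorial and C4 on C7 is axial in the starting chair. Whether this chair is the lower of the two was not computed. How does the ring move? From the chair the ring goes over to a twist-boat, and the ring's puckering amplitude moves from 0.56 Å through 0.58 Å at the top to 0.77 Å. What does the climb cost? Gas-phase electronic energy is meant, counted from the first minimum. From the chair to the top you pay a 10.3 kcal/mol barrier. The path was followed from one initial conformer. The step ends 5.3 kcal/mol above its start, leaving 5.0 kcal/mol for the reverse step. The step stops before the inverted chair, which was not calculated. How did the forecast fare? On the barrier the forecaster named 10.5 kcal/mol, which is 0.2 kcal/mol too high. The guess of 5.0 kcal/mol for end minus start ended up 0.3 kcal/mol too low.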